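`Cl[C:2]#[N+:4][O-:9].CS(=O)(=O)[C:6]#[N:7]`

Start with the ring of five atoms in which the bonds change, C2, N4, O9, C6 and N7, and find them in the reaction as drawn: `Cl[C:2]#[N+:4][O-:9].CS(=O)(=O)[C:6]#[N:7]>>CS(=O)(=O)[c:6]1[o:9][n:4][c:2](Cl)[n:7]1`. As drawn, from left to right, this step is a 1,3-dipolar cycloaddition of a nitrile oxide to a nitrile.

Take the left side atom by atom. In the first molecule, C2 carries the chlorine and is triple-bonded to N4, and N4 is bonded to O9. N4 bears the positive formal charge and O9 the negative one. In the second molecule, C6 is triple-bonded to N7, and C6 also carries the methylsulfonyl group. So you hold three ring atoms from one molecule and two from the other.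

Now walk round the ring on the right: from C6 to O9, on to N4, on to C2, on to N7 and back to C6. The chlorine is still on C2, and the methylsulfonyl group is still on C6. Compare the two sides and you can name the new bonds yourself: two bonds form, C2-N7 and O9-C6. C2-N4 and N7-C6, triple bonds on the left, are double bonds in the ring on the right. Keep N4-O9 in mind as well: it is a single bond on both sides of the drawing.

You will need two conventions for the numbers. In what comes, energies are given in electronic energy at B3LYP-D3(BJ)/def2-SVP in the gas phase, unless something else is named, and a barrier is counted from the complex of the two partners. For the bonds, the bond orders are of Wiberg's kind, in the IAO basis and the charges are IAO charges.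

Now you can follow the path from the reactant end. The path has a single stage.

Where does the transition state lie? In the calculation, the transition state lies at 29% of the stretch of the path in which the bonds change.

How high does it stand? The computed climb comes out as an 11.1 kcal/mol barrier in electronic energy above the complex of the two partners at B3LYP-D3(BJ)/def2-SVP in the gas phase. Right beside it stands a 13.5 kcal/mol barrier in electronic energy above the complex of the two partners at ωB97M-V/def2-TZVP//B3LYP-D3(BJ)/def2-SVP in the gas phase.

How far have the two forming bonds come there? The two forming bonds have made 19% of their change in bond order at the transition state, on average: by that measure (under 40% early, over 60% late) it is early; where it lies on the way, in per cent of the stretch, is another measure.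

Now put your eye on C2-N7 and O9-C6. At 51% of the stretch of the path in which the bonds change the electronic energy at B3LYP-D3(BJ)/def2-SVP in the gas phase is 4.4 kcal/mol above the complex of the two partners, with C2-N7 at 1.84 Å (bond order 0.60), O9-C6 at 2.00 Å (0.44).

Look once more at C2-N7 and O9-C6. At 96% of that stretch the energy is -43.5 kcal/mol, with C2-N7 at 1.41 Å (bond order 1.16), O9-C6 at 1.48 Å (1.02).

The point at 96% of that stretch is not the path's end: its energy stands 12.7 kcal/mol above the minimum at the product end of the path. The calculation gives a reaction energy of -56.2 kcal/mol in electronic energy between the minima at the two ends of the path at B3LYP-D3(BJ)/def2-SVP in the gas phase.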